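`CN(C)C(=O)C(C)(C)[C@:5]1([Cl:9])[N:1]=[N:4]1`

The ring carbon C5 of the reactant bears a chlorine atom, Cl9, and a quaternary carbon, which in turn carries two methyl groups and a dimethylamide group: `CN(C)C(=O)C(C)(C)[C@:5]1([Cl:9])[N:1]=[N:4]1>>CN(C)C(=O)C(C)(C)[C:5][Cl:9].[N:1]#[N:4]`. As drawn, from left to right, this step is a loss of dinitrogen from a diazirine to a carbene. The reactant `CN(C)C(=O)C(C)(C)[C@:5]1([Cl:9])[N:1]=[N:4]1` holds a three-membered ring made up of C5, N1 and N4, in which N1 and N4 are joined by a double bond and carry no substituents. C5 has four neighbours: N1, N4, Cl9 and the quaternary carbon. The dimethylamide group is attached through its carbonyl carbon and stands one carbon away from C5. The two ring bonds at C5, C5-N1 and C5-N4, break in the same step, which splits one molecule into two. N1 and N4 leave as dinitrogen, `[N:1]#[N:4]`, in which N1-N4 rises to a triple bond. C5 remains in the carbene `CN(C)C(=O)C(C)(C)[C:5][Cl:9]`, where it bears two substituents, Cl9 and the quaternary carbon. Counted from the reactant at its lowest located minimum: electronic energies, gas phase, geometries from B3LYP-D3(BJ)/def2-SVP throughout. At B3LYP-D3(BJ)/def2-SVP this step's barrier is 35.1 kcal/mol, at B3LYP-D3(BJ)/def2-TZVP 29.8 kcal/mol: a move by -5.3 kcal/mol. The 57 steps of its class computed alike show -4.3 kcal/mol in the median for that change, eight of ten between -5.3 kcal/mol and -3.3 kcal/mol: this step lies at the lower edge of that span. The barrier at B3LYP-D3(BJ)/def2-TZVP of a next step computed alike is estimated by its barrier at B3LYP-D3(BJ)/def2-SVP with the class's median added, give or take 1.0 kcal/mol: eight of ten or more of the counted steps lay inside. If nothing is added, this step's barrier at B3LYP-D3(BJ)/def2-SVP is 5.3 kcal/mol off the one at B3LYP-D3(BJ)/def2-TZVP; the class's median added gives a sum of 30.8 kcal/mol, 1.0 kcal/mol away: within the allowance. The 57 steps counted do not include this step.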